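The forecaster's first thought on seeing the step `c1ccc(-[c:3]2o[cH:4][cH:9][cH:5]2)cc1.FC(F)[CH:6]=[O:7]>>FC(F)[C@@H:6]1[C@:3]2(c3ccccc3)O[C@@H:4]([CH:9]=[CH:5]2)[O:7]1` was that the furan ring would act as the diene and the carbonyl group as the two-atom partner. The step drawn here, read from left to right, is a hetero-Diels-Alder reaction of a diene with a heterodienophile. Partner A is `c1ccc(-[c:3]2[cH:5][cH:9][cH:4]o2)cc1`, which bears C3, C4, C5 and C9, and partner B is `[O:7]=[CH:6]C(F)F`, which bears C6 and O7.

The drawing can be read atom by atom. In partner A a five-membered ring holds one oxygen and four carbons. The phenyl group stands on C3, and C4 is the carbon on the far side of the ring oxygen, carrying a hydrogen. In partner B, C6 carries the difluoromethyl group and a hydrogen and is double-bonded to O7. Two bonds form, C3-C6 and C4-O7. The old ring oxygen ends up as a bridge between C3 and C4, and a second five-membered ring appears, made of C3, C6, O7, C4 and that bridging oxygen. In the product C5-C9 rises to a double bond. C3-C5 and C9-C4 drop to single bonds, and so does C6-O7.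

The forecaster pictured a nucleophilic diene meeting an electrophilic carbonyl. It reasoned that the difluoromethyl group would lower the empty orbital of the carbonyl and make C6 a good acceptor. The forecaster assumed that the furan oxygen would direct electron density to the two carbons beside it. The forecaster expected C3-C6 to be fairly well advanced at the transition state. It expected C4-O7 to stay at a noticeably longer separation because oxygen should be a poorer partner for bond formation. The forecaster argued that charge spread onto the furan oxygen would also let that end wait. For the height of the pass, the ring should be reluctant to give up its delocalization. The forecaster judged that the bicyclic acetal with its quaternary carbon would be a product of limited stability. It inferred a barrier raised by these costs despite the activated aldehyde. The forecaster concluded that a concerted path and such a product should give a central transition state.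

Now to the calculation. For the energies that come next, unless something else is named, an energy here is an electronic energy at ωB97M-V/def2-TZVP on geometries from B3LYP-D3(BJ)/def2-SVP in the gas phase and a barrier is counted from the separated molecules. This step's numbers are for its exo transition state, which lies above the endo one. By bond order is meant the Wiberg bond order in the IAO basis, by charge the IAO charge, at B3LYP-D3(BJ)/def2-SVP.

What do the frontier orbitals of the separated partners look like? The donor side of the pairing has the HOMO of partner A at -5.8 eV at B3LYP-D3(BJ)/def2-SVP, facing the LUMO of partner B at -1.9 eV at B3LYP-D3(BJ)/def2-SVP. The gap from the HOMO of partner A to the LUMO of partner B at B3LYP-D3(BJ)/def2-SVP, 3.8 eV, is smaller than the gap from the HOMO of partner B to the LUMO of partner A at B3LYP-D3(BJ)/def2-SVP, 6.8 eV.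

What does the step yield overall? The two sides are separated by a reaction energy that comes to -2.2 kcal/mol between the separate, relaxed molecules of the two sides, in electronic energy at ωB97M-V/def2-TZVP//B3LYP-D3(BJ)/def2-SVP in the gas phase. How high is the pass between them? The calculation arrives at a barrier that comes to 20.1 kcal/mol above the separated molecules, in electronic energy at ωB97M-V/def2-TZVP//B3LYP-D3(BJ)/def2-SVP in the gas phase. The blind forecast of 25.0 kcal/mol for the barrier in electronic energy above the separated molecules at ωB97M-V/def2-TZVP//B3LYP-D3(BJ)/def2-SVP in the gas phase was 4.9 kcal/mol too high.

The saddle point itself has a single imaginary frequency of 532i cm-1. Its carbon-carbon contact spans a C3-C6 distance of 1.95 Å at the transition state. The forecast of 2.05 Å for C3-C6 was 0.10 Å too long, which counts as a hit. Next comes a C3-C6 distance of 1.59 Å at the product end of the path. The carbon-oxygen contact spans a C4-O7 distance of 1.92 Å at the transition state. Turning to this contact, the forecast of 2.35 Å for C4-O7 was 0.43 Å too long. Its end point is a C4-O7 distance of 1.45 Å at the product end of the path. In the imaginary mode the motion divides between the two contacts: C3-C6 makes up 54% of the stretching of the two forming bonds in the imaginary mode, and C4-O7 makes up 46% of the stretching of the two forming bonds in the imaginary mode.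

How far have the electrons of the other bonds moved at this point? The old ring has a C5-C9 bond order of 1.65 at the transition state, beside a C3-C5 bond order of 1.16 and a C9-C4 bond order of 1.21. The carbonyl unit shows a C6-O7 bond order of 1.34. Between the partners, partner A has given up 0.30 e of charge at the transition state, and partner B has taken up 0.30 e of charge at the transition state.

The two contacts themselves remain. The optimised structure has a C3-C6 bond order of 0.54 at the transition state and a C4-O7 bond order of 0.42. C3-C6 has made 59% of its change in bond order, and C4-O7 has made 46% of its change in bond order. On average the two forming bonds stand at 52% of their change in bond order. Along the path the bonds change in one stage. The blind forecast that the transition state would be central holds: the transition state is central.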